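`CO[C:2](=O)[C@:1]1(C)[CH:4]=[CH:3][CH:8]=[C:6]1OC(C)C>>CO[C:2](=O)[C@:6]1(OC(C)C)[C:1](C)=[CH:4][CH:3]=[CH:8]1`

`CO[C:2](=O)[C@@:1]1(C)[CH:4]=[CH:3][CH:8]=[C:6]1CC#N>>CO[C:2](=O)[C@@:6]1(CC#N)[C:1](C)=[CH:4][CH:3]=[CH:8]1`

Taken from left to right as drawn, the one reaction is a [1,5]-sigmatropic shift of an acyl group around a cyclopentadiene ring and so is the other.

Both reactions share one skeleton: a five-membered carbon ring of C1, C4, C3, C8 and C6, plus a methyl group on C1 and a methyl ester group attached through its carbonyl carbon C2. Left-hand side, for the isopropoxy member and the cyanomethyl member alike: C1 is the saturated ring carbon, holding the methyl group and the ester group. Right-hand side: C6 is the saturated ring carbon, holding the ester group and the group that varies, while C1 has its methyl group as its one substituent. So C2-C6 forms and C2-C1 breaks. C1-C4 rises to a double bond, and so does C8-C3; C6-C8 drops to a single bond, and so does C3-C4. Now the one changed group. In the isopropoxy member it is the isopropoxy group, joined to C6 through its oxygen; in the cyanomethyl member it is the cyanomethyl group, joined to C6 through its methylene carbon. On both sides it stands directly on C6, an atom whose bonds change, and C6 is next to C1 in the ring. On the right-hand side it shares C6 with the ester group.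

The level B3LYP-D3(BJ)/def2-SVP and electronic energy are common to the four reaction energies; either member's reaction energy is a difference between the reactant and the product, each at its lowest located minimum: right-hand side less left-hand side; the structures of reactants and products were optimised once, in the gas phase, and both media use them; reaction energies are ranked with their signs, the more negative being the lower, and not ranked at 1.0 kcal/mol or less apart.

The reaction energies in the gas phase are 8.4 kcal/mol (the isopropoxy member) and -0.5 kcal/mol (the cyanomethyl member); the two differ by 8.9 kcal/mol, with the cyanomethyl member the lower.

In a conductor-like polarizable continuum model of toluene, 8.4 kcal/mol is computed as the reaction energy of the isopropoxy member, -0.6 kcal/mol as that of the cyanomethyl member: the cyanomethyl member is lower in reaction energy by 9.0 kcal/mol.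

On paper, the cyanomethyl member's reaction forwards and the isopropoxy member's backwards add up to an exchange, whose energy is the cyanomethyl member's reaction energy less the isopropoxy member's.

Between the gas phase and the conductor-like model of toluene the shifts in reaction energy are 0.0 kcal/mol for the isopropoxy member, -0.1 kcal/mol for the cyanomethyl member; the difference reads -8.9 kcal/mol in the gas phase and -9.0 kcal/mol in the conductor-like model of toluene and so changes by 0.1 kcal/mol.

The count for this class covers 126 pairs built from 121 reactions: the median sizes are 0.2 kcal/mol for the shift of a reaction energy and 0.1 kcal/mol for the change of a difference; in eight pairs out of ten the change stays at 0.3 kcal/mol or less; a lower member is named in the gas phase in 60 pairs; in the conductor-like model of toluene that member stays lower in 56, gives way in none, and the call is too close in 4; this pair was itself counted.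

In the case of one more pair from this class, take the difference in the conductor-like model of toluene to be its value in the gas phase: within 0.3 kcal/mol of that value eight times out of ten; the ranking is kept in 56 of 60 ranked pairs; single reaction energies are shifted at least twice as much, 0.2 kcal/mol against 0.1 kcal/mol in the median; agreement between the two settings is counted; the accuracy of the continuum model is a separate matter.

This pair: a change of 0.1 kcal/mol in the difference, within the 0.3 kcal/mol that covers eight pairs in ten; and the cyanomethyl member keeps the lower reaction energy from the gas phase to the conductor-like model of toluene.

How often such an estimate holds was counted on some computed cases of the class; for further cases it may hold less often.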